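`F[B:1](F)[CH2:5]/[CH:3]=[CH:4]/c1ccoc1`

B1-C4 forms and B1-C5 breaks in `F[B:1](F)[CH2:5]/[CH:3]=[CH:4]/c1ccoc1>>F[B:1](F)[C@H:4](c1ccoc1)[CH:3]=[CH2:5]`. I take the boron end of the drawing to begin with. B1 carries two fluorines on both sides, and those stay where they are. Now the carbon chain. In the reactant, C5 is a methylene end bound to B1, and C3 and C4 share the double bond. C4 carries the furan ring. In the product, C4 carries B1 as well as the furan ring, and C5 is the methylene end of a vinyl group. C5-C3 rises to a double bond. C3-C4 drops to a single bond. The furan ring has five atoms and stays as drawn. So boron has crossed a three-carbon unit, from one end to the other.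

As drawn, from left to right, this step is a 1,3-borotropic shift of an allylboron compound.

I have the structures; now I need an energy. The saddle point and the minima on both sides were optimised at B3LYP-D3(BJ)/def2-SVP. Every other level is a single point on those geometries. How high is the barrier at the geometry's own level? What does each other level do to it? And what happens to the reaction energy? I fix my convention: unless something else is named, an energy here is an electronic energy at B3LYP-D3(BJ)/def2-SVP in the gas phase and a barrier is counted from the reactant at its lowest located minimum.

I take the shifts and leave the barriers for later. I begin by changing the basis set alone. In electronic energy in the gas phase, the change from B3LYP-D3(BJ)/def2-SVP to B3LYP-D3(BJ)/6-31G(d)//B3LYP-D3(BJ)/def2-SVP raises the barrier, counted from the reactant at its lowest located minimum, by 1.1 kcal/mol.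

Now I change the functional and the basis set at once. In electronic energy in the gas phase, the change from B3LYP-D3(BJ)/def2-SVP to M06-2X/def2-TZVP//B3LYP-D3(BJ)/def2-SVP lowers the barrier, counted from the reactant at its lowest located minimum, by 2.1 kcal/mol.

I keep that basis set and take another functional. In electronic energy in the gas phase, the change from B3LYP-D3(BJ)/def2-SVP to PBE0-D3(BJ)/def2-TZVP//B3LYP-D3(BJ)/def2-SVP lowers the barrier, counted from the reactant at its lowest located minimum, by 2.3 kcal/mol.

The basis set stays once more, with a third functional in place. In electronic energy in the gas phase, the change from B3LYP-D3(BJ)/def2-SVP to ωB97M-V/def2-TZVP//B3LYP-D3(BJ)/def2-SVP moves the barrier, counted from the reactant at its lowest located minimum, by 0.7 kcal/mol: the two values count as about the same.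

My last level returns to the basis set of the geometry's own level and brings a functional of its own. In electronic energy in the gas phase, the change from B3LYP-D3(BJ)/def2-SVP to ωB97X-D/def2-SVP//B3LYP-D3(BJ)/def2-SVP lowers the barrier, counted from the reactant at its lowest located minimum, by 2.2 kcal/mol.

That settles the shifts, so I write down the barriers themselves, beginning at home and keeping my order. The barrier in electronic energy above the reactant at its lowest located minimum in the gas phase, always with the saddle point and the minima on both sides as optimised at B3LYP-D3(BJ)/def2-SVP, comes to 33.6 kcal/mol at B3LYP-D3(BJ)/def2-SVP, 34.7 kcal/mol at B3LYP-D3(BJ)/6-31G(d), 31.5 kcal/mol at M06-2X/def2-TZVP, 31.3 kcal/mol at PBE0-D3(BJ)/def2-TZVP, 32.9 kcal/mol at ωB97M-V/def2-TZVP and 31.4 kcal/mol at ωB97X-D/def2-SVP.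

Now the two ends of the path, `FB(F)C/C=C/c1ccoc1` and `C=C[C@H](B(F)F)c1ccoc1`. What lies between them at each level? I start at the geometry's own level, with a 7.1 kcal/mol reaction energy in electronic energy between the reactant and the product, each at its lowest located minimum at B3LYP-D3(BJ)/def2-SVP in the gas phase. Beside it I set a 7.1 kcal/mol reaction energy in electronic energy between the reactant and the product, each at its lowest located minimum at B3LYP-D3(BJ)/6-31G(d)//B3LYP-D3(BJ)/def2-SVP in the gas phase. My next entry is a 6.7 kcal/mol reaction energy in electronic energy between the reactant and the product, each at its lowest located minimum at M06-2X/def2-TZVP//B3LYP-D3(BJ)/def2-SVP in the gas phase. Then comes a 7.7 kcal/mol reaction energy in electronic energy between the reactant and the product, each at its lowest located minimum at PBE0-D3(BJ)/def2-TZVP//B3LYP-D3(BJ)/def2-SVP in the gas phase. I add a 6.0 kcal/mol reaction energy in electronic energy between the reactant and the product, each at its lowest located minimum at ωB97M-V/def2-TZVP//B3LYP-D3(BJ)/def2-SVP in the gas phase. My list closes with a 6.3 kcal/mol reaction energy in electronic energy between the reactant and the product, each at its lowest located minimum at ωB97X-D/def2-SVP//B3LYP-D3(BJ)/def2-SVP in the gas phase.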